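Two paths leave one starting structure, `C[Si](C)(C)C[CH2:8]/[CH:9]=[CH:1]\[CH:6]=[CH2:2]`, and on both of them a single hydrogen moves. Read along the chain, the atoms run C8, C9, C1, C6, C2. C8 is a methylene carbon that bears the trimethylsilylmethyl group and the migrating hydrogen H8, and C2 is the terminal methylene carbon of the diene at the other end.

Which bonds change? The whole step is drawn in `C[Si](C)(C)C[CH2:8]/[CH:9]=[CH:1]\[CH:6]=[CH2:2]>>C[Si](C)(C)C/[CH:8]=[CH:9]\[CH:1]=[CH:6]/[CH3:2]`. H8-C8 breaks and H8-C2 forms. C8-C9 rises to a double bond, and C1-C6 rises to a double bond as well. C9-C1 and C6-C2 drop to single bonds. The carbon chain stays in one piece, the silicon atom keeps its four carbons, and C2 ends up as a methyl carbon. This list is the same for both paths, which therefore differ by name and by the alkene geometry they produce.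

What, then, separates them? The ZZ-alkenes path ends at `[CH3:2]/[CH:6]=[CH:1]\[CH:9]=[CH:8]/C[Si](C)(C)C`, drawn with a Z double bond at C8-C9 and a Z double bond at C1-C6. The EZ-alkenes path ends at `[CH3:2]/[CH:6]=[CH:1]\[CH:9]=[CH:8]\C[Si](C)(C)C`, drawn with an E double bond at C8-C9 and a Z double bond at C1-C6. The fork lies in the geometry at C8-C9.

That leaves several open questions. Where on each path does the saddle point stand? How does H8 sit between C8 and C2 there? How high is each barrier, and which path does the calculation favour? For the answers on the changing bonds, bond orders are Wiberg bond orders in the IAO basis, at B3LYP-D3(BJ)/def2-SVP.

Where do the saddle points stand between reactant and product? In the calculation, the transition state is central in both paths.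

How is the hydrogen shared out between its old carbon and its new one? On the ZZ-alkenes path, the two bonds to H8 can be set side by side: H8-C8 and H8-C2 are about equally far along at the ZZ-alkenes transition state. Now the other saddle point: at the EZ-alkenes transition state, H8-C8 and H8-C2 are about equally far along.

How high are the two saddle points? A convention comes in here for all the energies that appear from this point on: unless something else is named, an energy here is an electronic energy at ωB97M-V/def2-TZVP on geometries from B3LYP-D3(BJ)/def2-SVP in the gas phase, and a barrier is counted from the reactant at its lowest located minimum.

With that settled, the two heights can stand next to each other: going from the ZZ-alkenes path to the EZ-alkenes path lowers the barrier in electronic energy above the reactant at its lowest located minimum at ωB97M-V/def2-TZVP//B3LYP-D3(BJ)/def2-SVP in the gas phase by 2.6 kcal/mol, from 39.7 kcal/mol to 37.1 kcal/mol. For the choice between the two, the calculation leaves this verdict: the EZ-alkenes path is favoured over the ZZ-alkenes path, of the paths computed.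

What sets the two transition states apart? The changing bonds are the place to look, with their progress measured on each path. Here the two paths are about the same in the mean share of their change in bond order that the two forming and breaking bonds have made, the share of its change in bond order that H8-C2 has made, the share of its change in bond order that H8-C8 has made and the synchronicity, all at the transition state.

Do the end points of the two paths tell them apart? The two products carry the same bonds and differ in the drawn geometry at C8-C9. Between reactant and product, the reaction energy in electronic energy between the separate, relaxed molecules of the two sides at ωB97M-V/def2-TZVP//B3LYP-D3(BJ)/def2-SVP in the gas phase on the ZZ-alkenes path, -3.9 kcal/mol, and that on the EZ-alkenes path, -4.3 kcal/mol, are about the same.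

How far does the gap depend on the method? The barriers can also be read at the level that supplied the geometries, where the barrier in electronic energy above the reactant at its lowest located minimum at B3LYP-D3(BJ)/def2-SVP in the gas phase on the ZZ-alkenes path, 36.4 kcal/mol, is higher than that on the EZ-alkenes path, 33.8 kcal/mol.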